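Question: which bonds change, and between which atoms, in the step `C[C:8]1=[C:10](C2CCCC2)[CH2:5][CH:3]=[CH:9][CH2:11]1>>C[c:8]1[c:10](C2CCCC2)[cH:5][cH:3][cH:9][cH:11]1.[H][H]`, and how large is its barrier? The reactant `C[C:8]1=[C:10](C2CCCC2)[CH2:5][CH:3]=[CH:9][CH2:11]1` is a six-membered ring of C8, C10, C5, C3, C9 and C11, with a methyl group on C8 and a cyclopentyl group on C10. A ring double bond joins these two substituted carbons, and each of them has a ring methylene neighbour: C5 stands next to C10, and C11 next to C8. As drawn, from left to right, this step is a loss of dihydrogen from a cyclohexa-1,4-diene to an arene. The products are `C[c:8]1[cH:11][cH:9][cH:3][cH:5][c:10]1C1CCCC1`, with its methyl and cyclopentyl groups on adjacent ring carbons, and `[H][H]`. Each methylene carbon gives up one hydrogen: the C5-H5 bond breaks, the C11-H11 bond breaks, and the new H5-H11 bond forms between the departing atoms. C5-C10, C5-C3, C8-C11 and C11-C9, drawn single in the reactant, gain double-bond character in the arene ring. C10-C8 and C9-C3, drawn double in the reactant, give up double-bond character there. The zero of every barrier is the reactant at its lowest located minimum; nothing was optimised in a solvent model: the gas-phase geometries are kept, and the energy in such a model is computed on them as they are; the barriers told here are electronic energies, all at B3LYP-D3(BJ)/def2-SVP. This step's barrier is 45.0 kcal/mol in the gas phase and 44.7 kcal/mol in a conductor-like polarizable continuum model of toluene: the change of medium shifts the barrier by -0.3 kcal/mol. Taking the 117 counted steps of the class together, the same change of medium shifts the barrier by -0.2 kcal/mol in the median, and by -0.3 kcal/mol to -0.1 kcal/mol in eight of ten; this step, itself counted, lies at the lower edge of that span. If a further step of this class is in question, to get the barrier in the conductor-like model of toluene, take 0.2 kcal/mol off the one in the gas phase, the margin being 0.1 kcal/mol, the span's greatest distance from the median; the margin speaks of the shift alone and leaves open whether the continuum model is right. With this step's own numbers the rule reads 45.0 kcal/mol less 0.2 kcal/mol, or 44.8 kcal/mol, and the calculation in the conductor-like model of toluene has 44.7 kcal/mol, and that leaves 0.1 kcal/mol, inside the margin; the barrier in the gas phase, left as it is, lies 0.3 kcal/mol from the value computed in the conductor-like model of toluene.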